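Read the left side of `CC/[CH:9]=[N+:6](/C)[O-:7].FC(F)(F)[CH:2]=[CH2:3]>>CC[C@@H:9]1[N:6](C)[O:7][C@@H:2](C(F)(F)F)[CH2:3]1` atom by atom. C9 carries an ethyl group and one hydrogen, and a double bond joins it to N6. N6 carries a methyl group and a formal positive charge; O7, singly bonded to N6, carries a formal negative charge. On the alkene, C2 bears the trifluoromethyl group and one hydrogen, while C3 is a methylene end.

As drawn, from left to right, this step is a 1,3-dipolar cycloaddition of a nitrone to an alkene.

On the right side of the arrow, C9-C3 and O7-C2 are new bonds, and a five-membered ring runs through C9, N6, O7, C2 and C3, with the ethyl group on C9 and the trifluoromethyl group on C2. C9-N6 drops to a single bond, and C3-C2 drops to a single bond. The transition state is the endo one, and its reacting atoms form a ring of five atoms.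

How high is the saddle point between these two sides? What is its height called, once a single saddle point can be quoted in several kinds of energy? And how far apart do those numbers lie?

For the start, unless the sentence names something else, read every energy as electronic energy at ωB97M-V/def2-TZVP on geometries from B3LYP-D3(BJ)/def2-SVP in the gas phase and every barrier as measured from the separated molecules. The calculation gives a barrier of 12.1 kcal/mol above the separated molecules, in electronic energy at ωB97M-V/def2-TZVP//B3LYP-D3(BJ)/def2-SVP in the gas phase. Zero-point energy is the next term to bring in, and with it the same saddle point stands at a barrier of 13.5 kcal/mol above the separated molecules, in electronic energy with zero-point energy at ωB97M-V/def2-TZVP//B3LYP-D3(BJ)/def2-SVP in the gas phase. Enthalpy is the kind after that, and here the computed value is a barrier of 12.9 kcal/mol above the separated molecules, in enthalpy at ωB97M-V/def2-TZVP//B3LYP-D3(BJ)/def2-SVP in the gas phase.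

The next kind is the one that a rate calls for. The free energy of activation is the difference in Gibbs free energy between the transition state and the separated reactants in a chosen standard state, the quantity that enters the rate constant of transition state theory. With the harmonic treatment of the vibrations, the optimised structures yield a barrier of 26.5 kcal/mol above the separated molecules, in free energy (harmonic, 1 atm) at ωB97M-V/def2-TZVP//B3LYP-D3(BJ)/def2-SVP in the gas phase. Low modes can be handled in a different way, and the treatment after Grimme brings a barrier of 27.2 kcal/mol above the separated molecules, in free energy (low modes after Grimme, 1 atm) at ωB97M-V/def2-TZVP//B3LYP-D3(BJ)/def2-SVP in the gas phase.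

One setting remains, the standard state. Harmonic free energy in the other state comes to a barrier of 24.6 kcal/mol above the separated molecules, in free energy (harmonic, 1 M) at ωB97M-V/def2-TZVP//B3LYP-D3(BJ)/def2-SVP in the gas phase. With the low modes after Grimme, that state yields a barrier of 25.3 kcal/mol above the separated molecules, in free energy (low modes after Grimme, 1 M) at ωB97M-V/def2-TZVP//B3LYP-D3(BJ)/def2-SVP in the gas phase.

Where does the step lead? It leads to the five-membered ring on the right of the arrow.

The step has a reaction energy that comes to -25.2 kcal/mol between the minima at the two ends of the path, in electronic energy at B3LYP-D3(BJ)/def2-SVP in the gas phase.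

The step has a reaction energy that comes to -30.3 kcal/mol between the minima at the two ends of the path, in electronic energy at ωB97M-V/def2-TZVP//B3LYP-D3(BJ)/def2-SVP in the gas phase.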